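The bonds to be made and broken are read from `[H]/N=[CH:7]/[NH:5]C(N)(N)OC>>COC(N)(N)[N:5]=[C:7]=N.[H][H]`. H5-H7 forms. C7-H7 breaks. N5-H5 breaks.

Sorted by what happens to the bonds, this step stands with steps that start from one molecule, from two public data sets, recomputed at one level, in which likewise a hydrogen-hydrogen bond forms, a carbon-hydrogen bond breaks, a hydrogen-nitrogen bond breaks and a carbon-nitrogen single bond becomes a double bond.

For the class it counts which bonds change and which of them share an atom, nothing else in the molecule; no member has more than 8 non-hydrogen atoms.

What is the starting material? The reactant `[H]/N=C/NC(N)(N)OC` is a single open-chain molecule, neutral as drawn, built around an amidine unit of nitrogen, carbon and nitrogen.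

What does C7 bear? C7 is the central carbon of that unit. It carries H7, a single bond to N5 and a double bond to a nitrogen that has one hydrogen of its own.

What does N5 bear? N5 carries H5, C7 and a saturated carbon. That saturated carbon has three further substituents: two amino groups and a methoxy group.

How do the two reacting hydrogens stand to each other? H7 is on C7 and H5 is on N5, and C7 and N5 are directly bonded, so the two hydrogens stand on neighbouring atoms. At the saddle point, H5, H7, C7 and N5 make up a ring of four atoms.

What comes out? Two neutral molecules come out. N5-C7 rises to a double bond, which gives the organic product `COC(N)(N)[N:5]=[C:7]=N` a new carbodiimide unit: C7 now bears two double bonds, and N5 bears C7 and the saturated carbon. H5 and H7 make up the second product, a molecule of dihydrogen.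

The two barriers are taken from the minimum at the reactant end of the path; one level serves throughout, B3LYP-D3(BJ)/def2-SVP, for geometries and harmonic frequencies too; free energies are for an ideal gas at 1 atm, 298.15 K; in this class one molecule passes through the saddle point.

A Gibbs free energy of activation adds to the electronic barrier the changes in zero-point energy, thermal enthalpy and, times minus the temperature, entropy.

The electronic barrier of this step, 91.8 kcal/mol, becomes 83.0 kcal/mol in free energy: the correction amounts to -8.8 kcal/mol.

A lone molecule gives up neither its translation nor much of its rotation on the way up, so the entropy term stays small: -1.0 kcal/mol.

-7.0 kcal/mol is the median correction over 50 of the class's steps, and -8.6 kcal/mol to -6.2 kcal/mol holds four in five of them; the step told here lies under that range.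

The rule to carry over: electronic barrier less 7.0 kcal/mol gives the barrier in free energy, within 1.6 kcal/mol for at least four in five counted steps.

Here: 91.8 kcal/mol less 7.0 kcal/mol leaves 84.8 kcal/mol, against 83.0 kcal/mol computed: 1.8 kcal/mol apart, outside the margin.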